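The bonds to be made and broken are read off `C/[C:5]([CH3:1])=[CH:9]/[CH:7]=[N:8]/c1ccc(C#N)cc1>>C[C:5](=[CH2:1])/[CH:9]=[CH:7]\[NH:8]c1ccc(C#N)cc1`. H1-N8 forms. H1-C1 breaks. As drawn, from left to right, this step is a [1,5] sigmatropic shift of hydrogen from a methyl group, cis to the imine carbon and facing the lone pair of nitrogen, to the nitrogen of a 1-azadiene, giving a dienamine. The reactant is an imine whose C7-N8 double bond stands next to the C5-C9 double bond. Its C7-N8 double bond is drawn with C9 and the aryl group on N8 trans. That aryl group is a benzene ring with a cyano group para to N8. C5 carries a second methyl group, unlabelled, beside the methyl group that contains C1. In the reactant C1 bears three hydrogens, H1 among them, and N8 bears none. The product is an isomer of the reactant, a dienamine with a methylene end at C1 and with the former H1 on N8, where C1 bears two hydrogens. The hydrogen count at C7 and C9 is one each on both sides. Beyond the two bonds to H1, the drawing redistributes the double bonds along the chain. C1-C5 rises to a double bond. C9-C7 rises to a double bond. C5-C9 drops to a single bond. C7-N8 drops to a single bond. The new C9-C7 double bond is drawn with C5 and N8 cis. Neither side carries a formal charge. Geometries, harmonic frequencies and energies are all computed at B3LYP-D3(BJ)/def2-SVP in the gas phase; each reaction energy is the difference between the reactant and the product, each at its lowest located minimum: what the product side has, less what the reactant side has; throughout this class one molecule becomes another. The electronic reaction energy of this step, 1.0 kcal/mol, becomes 1.9 kcal/mol with zero-point energy: the correction amounts to +0.9 kcal/mol. Every vibration keeps some energy even at absolute zero, its zero-point energy; the number of molecules stays the same, so no free motion is traded for vibration: the correction comes from vibrations that have grown stiffer or softer. Taking every class together, over 14,077 computed steps in which one molecule becomes another, none larger than 26 non-hydrogen atoms, 0.0 kcal/mol is the median correction, and from -0.9 kcal/mol to +1.8 kcal/mol lie four in five; for any such step of a class not counted here the electronic reaction energy stands as the estimate; margin 1.8 kcal/mol. Within the class, over 71 counted steps, the correction has its median at +0.9 kcal/mol; +0.8 kcal/mol to +1.2 kcal/mol holds four of five; the step told here stands inside that range. The finer rule puts the reaction energy with zero-point energy of a further step of the class at its electronic reaction energy plus 0.9 kcal/mol, margin 0.3 kcal/mol (how far that range reaches from its median); such a margin covers the correction alone and says nothing of how accurate either reaction energy is. On this step the coarser rule adds nothing: 1.0 kcal/mol against 1.9 kcal/mol computed, 0.9 kcal/mol apart, inside the coarser rule's margin of 1.8 kcal/mol. With the class's median, 1.0 kcal/mol plus 0.9 kcal/mol, the estimate for this step, 1.9 kcal/mol, meets the computed value to the tenth; the nearer estimate is the class's.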